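On seeing `[CH2:9]=[CH:2]/[CH:3]=[CH:8]\[C@H:7](C)c1ccncc1` next to `[CH3:9]/[CH:2]=[CH:3]\[CH:8]=[C:7](\C)c1ccncc1`, the forecaster thought of a hydrogen hopping from one end of a five-carbon diene unit to the other. The drawn structures say as much. H7 sits on C7, the carbon that also carries a methyl group and the pyridine ring. At the other end of the chain stands C9, a terminal methylene carbon. In the product the former H7 is on C9, which has become a methyl group, and the two double bonds have each moved by one position along the chain. With labels the whole change reads `C[C@H:7](c1ccncc1)/[CH:8]=[CH:3]\[CH:2]=[CH2:9]>>C/[C:7](c1ccncc1)=[CH:8]/[CH:3]=[CH:2]\[CH3:9]`.

The forecaster pictured the hydrogen as partly bonded to both carbons at once at the top of the climb. It reasoned that the pyridine ring and the methyl group on C7 should stabilise whatever character develops at the ends of the shifting system. The barrier was therefore expected to come out below that of an unsubstituted diene of this kind. The forecaster argued that the product gains from a new double bond next to the ring and from a diene that is substituted at both ends. The step should then release energy, and the forecaster inferred that the hydrogen would be only part of the way across at the energy maximum. The bond to C7 was expected to be stretched only somewhat, and the bond to C9 was expected to be the longer of the two. To the forecaster, that meant an early transition state.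

Now to the calculation, beginning with the geometry around the moving hydrogen. At the start the optimised structure has H7-C7 measuring 1.10 Å at the reactant end of the path. At the saddle point the same contact appears as H7-C7 measuring 1.45 Å at the transition state. On this departing bond, the forecast of 1.39 Å for H7-C7 was 0.06 Å too short, which counts as a hit. The other contact of the hydrogen is the one to the methylene end, and here the saddle point shows H7-C9 measuring 1.44 Å. The forecast of 1.47 Å for H7-C9 was 0.03 Å too long, which counts as a hit. Once the transfer is complete, the path ends with H7-C9 measuring 1.10 Å at the product end of the path.

Lengths are one way to look at the transfer, and bond orders are another. A word on definitions: bond orders are Wiberg bond orders in the IAO basis and charges are IAO charges, at B3LYP-D3(BJ)/def2-SVP. For the hydrogen the analysis has H7-C7 with a bond order of 0.44 at the transition state and H7-C9 with a bond order of 0.46. The carbon chain can be read in the same way. One pair of chain bonds comes out as C7-C8 with a bond order of 1.27 and C3-C2 with a bond order of 1.39. The other pair comes out as C8-C3 with a bond order of 1.52 and C2-C9 with a bond order of 1.43. As a measure of how evenly all of this proceeds, the analysis returns a synchronicity of 0.95 at the transition state. Followed from one end to the other, the path has a single stage, and along the path H7-C7 and H7-C9 change together.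

How far has the hydrogen come at the top? Counted in bond order, on average the two forming and breaking bonds stand at 50% of their change in bond order at the transition state. Concerning the place of the saddle point on the path, the blind forecast that the transition state would be early does not hold: the transition state is central.

What remains is the height of the climb. For the energies, the level is ωB97M-V/def2-TZVP//B3LYP-D3(BJ)/def2-SVP in the gas phase and the energies are given in free energy (low modes after Grimme, 1 atm), unless something else is named; a barrier is counted from the minimum at the reactant end of the path. Across the whole step the computed balance is a reaction energy of -5.4 kcal/mol in free energy (low modes after Grimme, 1 atm) between the minima at the two ends of the path at ωB97M-V/def2-TZVP//B3LYP-D3(BJ)/def2-SVP in the gas phase. For the hydrogen shift itself the calculation gives a barrier in free energy (low modes after Grimme, 1 atm) above the minimum at the reactant end of the path at ωB97M-V/def2-TZVP//B3LYP-D3(BJ)/def2-SVP in the gas phase that comes to 33.4 kcal/mol. Set against that figure, the blind forecast of 31.0 kcal/mol for the barrier in free energy (low modes after Grimme, 1 atm) above the minimum at the reactant end of the path at ωB97M-V/def2-TZVP//B3LYP-D3(BJ)/def2-SVP in the gas phase was 2.4 kcal/mol too low.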